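How high is the barrier of the step `O=c1o[cH:2][cH:8][cH:5][cH:6]1.CC(=O)/[CH:9]=[CH:3]/C(F)(F)F>>CC(=O)[C@H:9]1[C@H:2]2OC(=O)[C@H:6]([CH:5]=[CH:8]2)[C@@H:3]1C(F)(F)F`, and what does its transition state look like?

The forecaster's first thought on seeing the structures was that the conjugated acetyl group would set the polarisation of the carbon-carbon double bond beside it. As drawn, from left to right, this step is a Diels-Alder reaction of a 2-pyrone with an alkene. Partner A is `O=c1[cH:6][cH:5][cH:8][cH:2]o1`, which bears C2, C5, C6 and C8, and partner B is `CC(=O)/[CH:9]=[CH:3]/C(F)(F)F`, which bears C3 and C9. In the drawing, C2 carries the ring oxygen, C6 stands next to the ring carbonyl, C9 carries the acetyl group and C3 carries the trifluoromethyl group. Two bonds form, C6-C3 and C2-C9, while C3-C9, C6-C5 and C8-C2 become single bonds, and the drawn product holds a double bond between C5 and C8 inside a bridged ring system.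

The forecaster reasoned that C3 would be the electrophilic end of the double bond in partner B, and that the three fluorines would only sharpen this. It reasoned that the ring oxygen of partner A would donate into the conjugated system and would place the largest occupied-orbital density on C6. The forecaster concluded that C6-C3 should be the shorter forming bond at the transition state, and that C2-C9 should be the longer one. For the barrier, the forecaster judged that partner A would have to give up some stabilisation. It assumed that partner B would be a well activated reaction partner. The forecaster argued that the s-trans arrangement of the acetyl group would make this path slightly harder than the best one. The forecaster inferred its barrier above the complex of the two partners from these points. The forecaster concluded that the overall geometry would be neither early nor late but central.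

Take the bond between C6 and C3. The optimised saddle point has C6-C3 at 2.19 Å at the transition state. The forecast of 2.12 Å for C6-C3 came out 0.07 Å too short, which counts as a hit. The other forming bond stands in the same structure as C2-C9 at 2.19 Å. The forecast of 2.55 Å for C2-C9 came out 0.36 Å too long. C6-C3 at the transition state, 2.19 Å, and C2-C9, 2.19 Å, are about the same. The path ends with C6-C3 at 1.57 Å at the product end of the path and C2-C9 at 1.55 Å.

By bond order is meant the Wiberg bond order in the IAO basis, by charge the IAO charge, at B3LYP-D3(BJ)/def2-SVP. The transition state carries a bond order of 0.40 for C6-C3 at the transition state and a bond order of 0.38 for C2-C9. The ring of partner A has reached a bond order of 1.50 for C5-C8, a bond order of 1.33 for C6-C5 and a bond order of 1.34 for C8-C2. Partner B shows a bond order of 1.39 for C3-C9. C6-C3 has covered 42% of the way to its product bond order, and C2-C9 has covered 39% of the way to its product bond order. The two forming bonds have made 41% of their change in bond order on average, and the structure has a synchronicity of 0.96 at the transition state. Along the path C6-C3 and C2-C9 change together, and the path has a single stage. Turning to the place of this structure on the path, the blind forecast that the transition state would be central holds: the transition state is central.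

The cost of reaching this structure comes next. Unless something else is named, an energy here is an electronic energy with zero-point energy at ωB97M-V/def2-TZVP on geometries from B3LYP-D3(BJ)/def2-SVP in the gas phase, and a barrier is counted from the complex of the two partners. Over the whole step the calculation has a reaction energy of -18.3 kcal/mol in electronic energy with zero-point energy between the minima at the two ends of the path at ωB97M-V/def2-TZVP//B3LYP-D3(BJ)/def2-SVP in the gas phase. For the frontier orbitals of the two partners, the gap from the HOMO of partner B to the LUMO of partner A at B3LYP-D3(BJ)/def2-SVP, 5.5 eV, is larger than the gap from the HOMO of partner A to the LUMO of partner B at B3LYP-D3(BJ)/def2-SVP, 4.3 eV. Both partners pay for the geometry of the saddle point, and the electronic distortion energy of partner A at B3LYP-D3(BJ)/def2-SVP in the gas phase, 21.9 kcal/mol, is larger than that of partner B, 15.4 kcal/mol. Against this cost stands an electronic interaction energy of -25.6 kcal/mol between the two distorted partners at the transition state at B3LYP-D3(BJ)/def2-SVP in the gas phase. The 21.9 kcal/mol of electronic energy to distort partner A, the 15.4 kcal/mol of electronic energy to distort partner B and the electronic interaction energy of -25.6 kcal/mol between them add up to the barrier of 11.7 kcal/mol in electronic energy above the separated molecules at B3LYP-D3(BJ)/def2-SVP in the gas phase. The barrier of the question is a barrier in electronic energy with zero-point energy above the complex of the two partners at ωB97M-V/def2-TZVP//B3LYP-D3(BJ)/def2-SVP in the gas phase that comes to 25.8 kcal/mol. The blind forecast of 18.0 kcal/mol for the barrier in electronic energy with zero-point energy above the complex of the two partners at ωB97M-V/def2-TZVP//B3LYP-D3(BJ)/def2-SVP in the gas phase came out 7.8 kcal/mol too low.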